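The case discussed here begins with a forecaster who was handed the structures, the list of bonds that change and the question, and who saw no computed number of any kind. The height of the barrier, the distances at the saddle point and the bond orders all lay outside its view. The step as drawn is `[H]/[N:8]=[C:5](\C=[CH:4]/[CH:2](N)[CH3:1])C(C)=O>>N[CH:2]=[CH2:1].CC(=O)[C:5]1([NH2:8])C=[CH:4]1`.

The drawing itself can be read plainly. In the open chain, C2 bears an amino group and the methyl carbon C1, and it is joined to C4, one end of a carbon-carbon double bond. The other end of that double bond is joined to C5, which carries the acetyl group and the imine nitrogen N8. One product is `[CH2:1]=[CH:2]N`, built from C1 and C2 with the amino group. The other is `CC(=O)[C:5]1([NH2:8])C=[CH:4]1`, a three-membered ring in which C5 bears the acetyl group and a new amino group. Two bonds form, C5-C4 and N8-H1, and two break, C2-C4 and C1-H1. C2-C1 rises to a double bond, and C5-N8 drops to a single bond.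

The forecaster judged C1 an unactivated methyl carbon, and it expected the breaking of C1-H1 to cost a great deal. It reasoned that the three-membered ring would be an unusually unfavorable destination for the electron flow. Formation of C5-C4 should then be only partly rewarding. The forecaster expected the step to be strongly uphill in electronic energy, and it expected a barrier to match. It concluded that the transition state would be late and would resemble the products. C1-H1 should be well stretched at that point, and C5-C4 should already be a short contact approaching ring closure.

Now the calculation. First, unless something else is named, an energy here is an electronic energy at B3LYP-D3(BJ)/def2-SVP in the gas phase, and a barrier is counted from the minimum at the reactant end of the path. How high is the climb? It comes out as an 86.6 kcal/mol barrier in electronic energy above the minimum at the reactant end of the path at B3LYP-D3(BJ)/def2-SVP in the gas phase. The blind forecast of 58.0 kcal/mol for the barrier in electronic energy above the minimum at the reactant end of the path at B3LYP-D3(BJ)/def2-SVP in the gas phase was 28.6 kcal/mol too low. The step as a whole carries a reaction energy of 44.4 kcal/mol in electronic energy between the minima at the two ends of the path at B3LYP-D3(BJ)/def2-SVP in the gas phase.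

What, then, does the saddle point look like? The reacting atoms form a ring of six atoms at the transition state. For the ring closure, the two reference points are a C5-C4 distance of 1.51 Å at the product end of the path and a C5-C4 distance of 2.07 Å at the transition state. The forecast of 1.95 Å for C5-C4 was 0.12 Å too short, which counts as a hit. The carbon-hydrogen bond that breaks has a C1-H1 distance of 1.10 Å at the reactant end of the path and a C1-H1 distance of 1.47 Å at the transition state. The forecast of 1.40 Å for C1-H1 was 0.07 Å too short, which counts as a hit. The new bond to nitrogen has an N8-H1 distance of 1.02 Å at the product end of the path and an N8-H1 distance of 1.21 Å at the transition state. The carbon-carbon bond that is cleaved has a C2-C4 distance of 1.52 Å at the reactant end of the path and a C2-C4 distance of 2.41 Å at the transition state.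

How far has each bond come? One further convention applies here: the charges are IAO charges and the bond orders are of Wiberg's kind, in the IAO basis. C5-C4 has made 37% of its change in bond order at the transition state, and N8-H1 has made 61% of its change in bond order. C2-C4 has made 69% of its change in bond order, while C1-H1 has made 64% of its change in bond order. Beside these four stand C2-C1 with a bond order of 1.38 and C5-N8 with a bond order of 1.43. The migrating hydrogen H1 has a charge of 0.13 e on H1 at the reactant end of the path and a charge of 0.21 e on H1 at the transition state. C4, the atom shared by the forming ring bond and the breaking carbon-carbon bond, has a charge of -0.13 e on C4 at the reactant end of the path and a charge of -0.28 e on C4 at the transition state. Along the path the bonds change in one stage. On average the four forming and breaking bonds stand at 58% of their change in bond order at the transition state, with a synchronicity of 0.88 at the transition state. The blind forecast that the transition state would be late does not hold: the transition state is central. On the same geometries the more reliable ωB97M-V/def2-TZVP gives this step a barrier of 95.6 kcal/mol.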